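Start with the bonds to be made and broken, read off the labels in the drawing: `Clc1ccccc1/[N:8]=[CH:4]/[CH:6]=[N+:7]=[N-:2]>>Clc1ccccc1-[n:8]1[n:2][n:7][cH:6][cH:4]1`. The step drawn here, read from left to right, is a ring closure of an alpha-diazoimine to a 1,2,3-triazole. The left side is an open chain. Its imine nitrogen N8 is double-bonded to C4, C4 is singly bonded to C6, and C6 carries the diazo group, with N7 in the middle bearing the formal plus charge and N2 at the end bearing the formal minus charge. The right side is a neutral triazole, a five-membered ring of three nitrogens and two carbons. The new bond is N8-N2, which joins the imine nitrogen to the end nitrogen of the diazo group and closes the ring, and no atom leaves. The ring runs N8, N2, N7, C6, C4 and back to N8. Written with alternating single and double bonds, N8-C4 and C6-N7 each drop to a single bond and C4-C6 rises to a double bond. Both formal charges are gone on the product side. N8 carries a phenyl ring with a chlorine on the carbon next to the point of attachment, and C4 and C6 each carry one hydrogen. All energies are electronic energies in the gas phase; only the level of the energy changes: the geometries are those of B3LYP-D3(BJ)/def2-SVP; a reaction energy is the difference between the reactant and the product, each at its lowest located minimum. This step's reaction energy reads -19.4 kcal/mol at M06-2X/def2-TZVP and -21.7 kcal/mol at ωB97M-V/def2-TZVP: the reaction energy shifts by -2.3 kcal/mol. In this class, with 92 steps counted, the median shift is -2.4 kcal/mol, with eight of ten between -2.9 kcal/mol and -1.8 kcal/mol; this step is among those counted and lies inside that span. As to a further step of the class, the class's rule gives its reaction energy at ωB97M-V/def2-TZVP as the one at M06-2X/def2-TZVP less 2.4 kcal/mol, allowing 0.6 kcal/mol, as far as that span reaches from the median; the margin is on the shift between the two levels alone, not on how accurate either level is. Worked on this step, -19.4 kcal/mol less 2.4 kcal/mol makes -21.8 kcal/mol; the value computed at ωB97M-V/def2-TZVP is -21.7 kcal/mol; the difference, 0.1 kcal/mol, is inside the margin.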